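The reacting atoms of `N[C:9](N)=[N:5]O.C[N:6](C)[CH3:8]>>C[N:6](C)[C:9](N)(N)[N:5](O)[CH3:8]` form a ring of four atoms at the saddle point: N5, C9, N6 and C8. Two carbon-nitrogen bonds form, a carbon-nitrogen bond breaks and a carbon-nitrogen double bond becomes a single bond: this pattern the step shares with the other members of its class, steps that start from two molecules, all from a public data set, all recomputed at one level. Membership goes by the changing bonds and by which of them share an atom, not by what else the molecules bear; the largest member has 10 non-hydrogen atoms.

What are the two molecules? In `N[C:9](N)=[N:5]O`, carbon C9 bears two amino groups and a double bond to N5, and N5 carries a hydroxyl group. In `C[N:6](C)[CH3:8]`, which is trimethylamine, N6 bears three methyl groups, and C8 is the carbon of one of them. Neither molecule carries a formal charge as drawn. C9 and N5 of the ring at the saddle point come from the one molecule, N6 and C8 from the other.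

Which bonds change, and between which atoms? N6-C9 forms, joining the amine nitrogen to the carbon with the two amino groups. C8-N6 breaks, and C8-N5 forms, which places that methyl group on the nitrogen with the hydroxyl group. C9-N5 drops to a single bond.

What is new in the product, `C[N:6](C)[C:9](N)(N)[N:5](O)[CH3:8]`? C9 now bears four nitrogens, all by single bonds: its two amino groups, N5 and N6. N5 bears C9, the hydroxyl group and the methyl group of C8, and N6 bears C9 and two methyl groups.

The two barriers are taken from the separated molecules; one level serves throughout, B3LYP-D3(BJ)/def2-SVP, for geometries and harmonic frequencies too; free energies are for ideal gases at 1 atm each, 298.15 K; in this class two molecules meet at the saddle point. To the electronic barrier are added the changes in zero-point energy and thermal enthalpy and the entropy term, which is minus the temperature times the change in entropy. +11.9 kcal/mol: that is the correction of this step, whose barrier is 79.7 kcal/mol in electronic energy and 91.6 kcal/mol in free energy. Taken alone the entropy term amounts to +12.4 kcal/mol; joining two freely moving molecules into one unit at the saddle point trades translation and rotation for vibration. +13.9 kcal/mol is the median correction over 102 of the class's steps, and +12.0 kcal/mol to +15.1 kcal/mol holds four in five of them; the step told here lies under that range. The rule to carry over: electronic barrier plus 13.9 kcal/mol gives the barrier in free energy, within 1.9 kcal/mol for at least four in five counted steps. 79.7 kcal/mol plus 13.9 kcal/mol makes 93.6 kcal/mol; computed: 91.6 kcal/mol; the gap, 2.0 kcal/mol, lies outside the margin.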